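`O=[S:2]1(=O)[CH2:5][C:4](c2ccco2)=[CH:3][C@H:7]1c1ccccc1>>O=[S:2]=O.c1ccc(/[CH:7]=[CH:3]/[C:4](c2ccco2)=[CH2:5])cc1`

`O=[S:2]1(=O)[CH2:5][C:4](F)=[CH:3][C@@H:7]1c1ccccc1>>O=[S:2]=O.F[C:4](=[CH2:5])/[CH:3]=[CH:7]/c1ccccc1`

Taken from left to right as drawn, the one reaction is a cheletropic loss of sulfur dioxide from a 3-sulfolene to a diene and so is the other.

The 2-furyl member and the fluoro member start from the same five-membered ring: S2 carries two oxygen atoms and is bonded to C5 and C7, C5 is a methylene carbon bonded to C4, a double bond joins C4 and C3, and C3 is bonded to C7, which bears a phenyl group. The right-hand side of each reaction holds two molecules: sulfur dioxide, made up of S2 and its two oxygen atoms, and an open-chain diene with the carbon chain C5, C4, C3, C7. The bond changes are the same in the two reactions. C5-S2 breaks and C7-S2 breaks, so the ring is gone and S2 is bonded to oxygen alone. C5-C4 rises to a double bond, C3-C7 rises to a double bond, and C4-C3 drops to a single bond. The one group that is changed stands on C4: the 2-furyl member has a 2-furyl group there, and the fluoro member has a fluorine atom. On the left-hand side, C4 is an atom with changing bonds to C5 and C3, and it lies next to C5, one of the two carbons that lose S2. On the right-hand side, the group stands on the same carbon, an inner atom of the diene next to the methylene end C5.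

The reaction energies compared are electronic ones, for the gas phase; both reaction energies are defined alike: the difference between the separate, relaxed molecules of the two sides, with the left-hand side subtracted; the structures of reactants and products were optimised once, at B3LYP-D3(BJ)/def2-SVP, and both levels use them; which member has the lower, that is the more negative, reaction energy is said only for differences above 1.0 kcal/mol.

The 2-furyl member has a reaction energy of 9.0 kcal/mol at B3LYP-D3(BJ)/def2-SVP, the fluoro member one of 0.5 kcal/mol; the difference comes to 8.5 kcal/mol, and the lower value belongs to the fluoro member.

At ωB97M-V/def2-TZVP, 17.7 kcal/mol is computed as the reaction energy of the 2-furyl member, 10.6 kcal/mol as that of the fluoro member; the fluoro member's reaction energy is the lower of the two, by 7.1 kcal/mol.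

Run the fluoro member's reaction forwards and the 2-furyl member's backwards, on paper: the energy of that exchange is the fluoro member's reaction energy less the 2-furyl member's.

As the level changes, the 2-furyl member's reaction energy shifts by +8.7 kcal/mol, the fluoro member's by +10.1 kcal/mol; the difference was -8.5 kcal/mol and becomes -7.1 kcal/mol: a change of 1.4 kcal/mol.

For this class the count runs over 397 pairs, which draw on 293 reactions: this change of level shifts a reaction energy by 9.1 kcal/mol and the difference within a pair by 0.7 kcal/mol, median sizes; in eight pairs out of ten the difference changes by at most 1.5 kcal/mol; a lower member is named at B3LYP-D3(BJ)/def2-SVP in 300 pairs; at ωB97M-V/def2-TZVP that member stays lower in 269, gives way in none, and the call is too close in 31; this pair was itself counted.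

If a further pair from the class is to be judged, take the difference as it stands at B3LYP-D3(BJ)/def2-SVP and use that value at ωB97M-V/def2-TZVP: eight pairs out of ten stay within 1.5 kcal/mol; of the 300 ranked pairs the ranking survives in 269; for a single reaction energy the median shift is 9.1 kcal/mol, two times the difference's 0.7 kcal/mol or more; the accuracy of either level is not what these counts test.

This pair's own difference changes by 1.4 kcal/mol between the two settings, within the rule's 1.5 kcal/mol; the ranking is the same both times: the fluoro member lies lower at B3LYP-D3(BJ)/def2-SVP and at ωB97M-V/def2-TZVP.

How often such an estimate holds was counted on some computed cases of the class; for further cases it may hold less often.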